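Drawn out, the step is `C1CCCN[C@]1(C)c1n[c:1](C(NCc2ccc(F)cc2)=O)[c:8](c([nH]1)=O)[O-:4].[CH3:7][Cl:6]>>C1CCN[C@@](C1)(c1[nH]c(=O)[c:8]([O:4][CH3:7])[c:1](n1)C(=O)NCc1ccc(F)cc1)C.[Cl-:6]`. O4 carries the negative charge and sits on the ring carbon C8. One neighbour of C8 is C1, which bears the amide group, and the other is the ring carbonyl carbon. The amide nitrogen carries a fluorobenzyl group. The six-membered ring holding the amine nitrogen hangs on the carbon between the two nitrogens of the central ring. C7 carries three hydrogens and Cl6. Between the two sides, the bond O4-C7 forms and the bond C7-Cl6 breaks, and chloride stands on the product side.

As drawn, the step is a halide displacement at carbon by an aryloxide.

How high is the barrier of this step? And is there one number for it, whichever energy and whichever zero are chosen?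

An energy is needed now, and from here on, barriers start from the separated molecules, as gas-phase electronic energy, if nothing else is said. Both energies and geometries were taken from a neural network potential named OrbMol v2. On that footing this step has a barrier that comes to 6.5 kcal/mol in electronic energy above the separated molecules. A single initial conformer lies behind the barrier.

What happens to this figure when the kind of energy changes? The low modes need a word here: each vibration's entropy is placed between that of a harmonic oscillator and that of a free rotor, the softer the vibration, the closer to the rotor, while zero-point energy and enthalpy stay harmonic. For the same saddle point the computation yields a barrier that comes to 18.4 kcal/mol in free energy (low modes after Grimme, 1 atm and 298 K) above the separate molecules. In free energy, the barrier counted from the separated molecules lies 11.9 kcal/mol higher than in electronic energy.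

From where is the climb counted? The two partners can stand apart, or they can be taken as the pair that they form on the reactant side. Taken as that pair, they face a barrier that comes to 18.5 kcal/mol in electronic energy above the complex of both partners. Counting from the complex of the two partners instead of the separate molecules adds 12.0 kcal/mol to the electronic barrier. The pair also has a number in the other kind of energy, and this step shows a barrier that comes to 18.9 kcal/mol in free energy above the two partners' complex. The potential approximates ωB97M-V/def2-TZVPD.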